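`C[C:9]([CH3:7])=[CH:5][C-:10](C)[N+:1]#[C:4]c1ccc(C#N)cc1`

Bonds to sort out on this one: H7-C4 has to be made and H7-C7 has to be broken, in `C[C:9]([CH3:7])=[CH:5][C-:10](C)[N+:1]#[C:4]c1ccc(C#N)cc1>>C[C:9](=[CH2:7])/[CH:5]=[C:10](C)\[N:1]=[CH:4]\c1ccc(C#N)cc1`.

The step drawn here, read from left to right, is a [1,6] shift of hydrogen from a methyl group, cis to the dipole on the far carbon of the vinyl group, to the nitrile carbon of a C-vinyl nitrile ylide, giving a 2-azatriene.

Reactant: the ylide is an open chain with formal charges on two neighbouring atoms, the negative one on C10 and the positive one on N1. C10 also bears a methyl group and is bonded to C5, the vinyl carbon that carries one hydrogen. N1 is triple-bonded to C4, and C4 holds the para-cyanophenyl group and no hydrogen. C5 is double-bonded to C9, the far carbon of the vinyl group, and C9 bears two methyl groups. One of these is C7, with H7 among its three hydrogens. The chain from C7 to C4 runs through C9, C5, C10 and N1, six atoms counted with both ends.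

Along that chain, C7-C9 rises to a double bond, C9-C5 drops to a single bond and C5-C10 rises to a double bond. In the azatriene both formal charges are gone, C7 is a methylene end, C4 bears the former H7 and the aryl group, and the link from C4 to N1 is drawn double. As drawn, C9 and N1 are cis at the C5-C10 double bond, and the aryl group is trans to C10 at the double bond between C4 and N1.

Harmonic frequencies, geometries and energies all come from B3LYP-D3(BJ)/def2-SVP, gas phase; both barriers are heights above the reactant at its lowest located minimum; throughout this class one molecule passes through the saddle point. The energy that vibrations keep at absolute zero, the zero-point energy, differs between starting point and saddle point: that difference is added to the electronic barrier. A correction of -2.4 kcal/mol leads from this step's barrier of 10.1 kcal/mol in electronic energy to 7.7 kcal/mol with zero-point energy. Four in five corrections among 166 counted steps of this class fall between -2.5 kcal/mol and -2.0 kcal/mol; the median is -2.2 kcal/mol; the step told here lies inside that range. The electronic barrier of a further step, lowered by 2.2 kcal/mol, estimates the barrier with zero-point energy; the margin, 0.3 kcal/mol, was enough for at least four in five counted steps. Checked on this step itself: 7.9 kcal/mol from the rule, 7.7 kcal/mol from the calculation, a distance of 0.2 kcal/mol, inside the margin.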